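`C1COC([C:8]([S:4][CH2:9][CH:3]=[CH2:6])=[CH2:1])O1`

One bond has to be made, C1-C6, and one has to be broken, S4-C9, in the step `C1COC([C:8]([S:4][CH2:9][CH:3]=[CH2:6])=[CH2:1])O1>>C1COC([C:8](=[S:4])[CH2:1][CH2:6][CH:3]=[CH2:9])O1`.

How do the two ends of the new bond reach each other? In the reactant, `[CH2:6]=[CH:3][CH2:9][S:4][C:8](=[CH2:1])C1OCCO1`, C1 is the methylene end of a double bond to C8, and C6 is the methylene end of a double bond to C3. Between them runs a connected path: C8 carries S4, S4 carries C9, and C9 carries C3. The atoms C1, C8, S4, C9, C3 and C6 thus stand in a row of six, and the step joins the two ends of that row.

Which other bonds have to answer? Each end carbon takes on a new single bond, so neither keeps its double bond. C1-C8 drops to a single bond. C3-C6 drops to a single bond. The sulfur gives up one carbon neighbour, and C8-S4 rises to a double bond. C9 gives up the sulfur, and C9-C3 rises to a double bond.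

Which atoms keep their neighbours? C8 is bonded to S4, C1 and a ring carbon on both sides of the arrow, and C3 stays bonded to C9 and C6. The ring on C8 has five members, two of them oxygens, and it is joined through the carbon between those oxygens. None of its bonds changes as drawn.

What comes out? The product is `[CH2:9]=[CH:3][CH2:6][CH2:1][C:8](=[S:4])C1OCCO1`, a thioketone. The sulfur now has C8 as its only neighbour. C1 and C6 are methylene groups in a chain, and C9 is the methylene end of a double bond to C3.

What does the path pass through? At the saddle point the reacting atoms form a ring of six atoms, in a chair.

How high is that pass?

Energies are electronic, at B3LYP-D3(BJ)/def2-SVP; the barrier is counted from the minimum at the reactant end of the path; each number in a solvent rests on single points at the gas-phase geometries and is set against the gas phase; 0.5 kcal/mol or less counts as about the same.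

For this chair saddle point the calculation finds a barrier of 18.0 kcal/mol in the gas phase.

The conductor-like model lowers the barrier by 0.8 kcal/mol in acetonitrile and lowers it by 0.4 kcal/mol in toluene: the second counts as about the same as in the gas phase.

SMD lowers the barrier by 1.1 kcal/mol in acetonitrile and lowers it by 0.7 kcal/mol in toluene.

Which of the two continuum models is used, the conductor-like one or SMD, moves the barrier by no more than 0.5 kcal/mol for either solvent.

Charges are IAO charges.

The labelled atoms are the row C1, C8, S4, C9, C3 and C6 as drawn: at them C1-C6 forms, S4-C9 breaks, C8-S4 rises to a double bond, C9-C3 rises to a double bond, C1-C8 drops to a single bond and C3-C6 drops to a single bond.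

Signs aside, the labelled atoms bear 0.23 e less charge at the transition state than at the reactant end of the path.

Of every 100 steps computed alike whose labelled atoms bear over 0.10 e less charge, signs aside, at the transition state, acetonitrile in the conductor-like model lowers the barrier in 31, leaves it about the same in 36 and raises it in 33: this step is one of the 31 with the lower barrier; in SMD acetonitrile lowers this step's barrier.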